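Notes to self, on what is drawn first. In `[BH3-:9][NH3+:7]`, B9 carries three hydrogens, one of them H9, and a formal negative charge; N7 also carries three hydrogens, one of them H7, and a formal positive charge. In `COc1ccccc1[C:6](C)=[O:8]`, the carbonyl carbon C6 bears a methyl group and an aryl ring with a methoxy group in the ortho position, and O8 is the carbonyl oxygen. On the right stand `BN` and the alcohol `COc1ccccc1[C@@H:6](C)[OH:8]`, with C6 now a stereocentre.

The step drawn here, read from left to right, is a transfer of two hydrogens from an amine borane to a carbonyl group.

H9-C6 and H7-O8 form, while B9-H9 and H7-N7 break, and C6-O8 drops to a single bond.

The forecaster pictured both hydrogens moving in one cyclic arrangement with no ionic intermediate. The forecaster reasoned that the aryl ring conjugates with the carbonyl and makes C6 less electrophilic than an aldehyde carbon. That conjugation should be partly lost at the transition state, which would raise the barrier. The forecaster reasoned that the ortho methoxy group donates into the ring and should nudge the barrier up further. For the driving force, trading the carbon-oxygen double bond for new bonds from carbon and oxygen to hydrogen should be clearly downhill. Removing two hydrogens from the amine borane was expected to offset part of that. The boron-nitrogen pi interaction in the product should win some of it back, and the lost aryl conjugation should trim it.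

One convention first: what follows is electronic energy at ωB97M-V/def2-TZVP on geometries from B3LYP-D3(BJ)/def2-SVP in the gas phase wherever nothing else is named, with each barrier counted from the separated molecules.

For the saddle point, the calculation finds a barrier of 6.3 kcal/mol in electronic energy above the separated molecules at ωB97M-V/def2-TZVP//B3LYP-D3(BJ)/def2-SVP in the gas phase. On its height, the blind forecast of 19.0 kcal/mol for the barrier in electronic energy above the separated molecules at ωB97M-V/def2-TZVP//B3LYP-D3(BJ)/def2-SVP in the gas phase was 12.7 kcal/mol too high.

Now up the ladder of energy kinds. Zero-point energy comes first, giving a barrier of 5.0 kcal/mol in electronic energy with zero-point energy above the separated molecules at ωB97M-V/def2-TZVP//B3LYP-D3(BJ)/def2-SVP in the gas phase. Enthalpy is the next rung, with a barrier of 4.1 kcal/mol in enthalpy above the separated molecules at ωB97M-V/def2-TZVP//B3LYP-D3(BJ)/def2-SVP in the gas phase. Then free energy: going from electronic energy to free energy (harmonic, 1 atm) at B3LYP-D3(BJ)/def2-SVP in the gas phase raises the barrier, counted from the separated molecules, by 10.0 kcal/mol. The barrier itself stands at a barrier of 16.3 kcal/mol in free energy (harmonic, 1 atm) above the separated molecules at ωB97M-V/def2-TZVP//B3LYP-D3(BJ)/def2-SVP in the gas phase.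

The treatment of low modes after Grimme places each vibration's entropy between that of a harmonic oscillator and that of a free rotor, closer to the rotor the softer the vibration, while zero-point energy and enthalpy stay harmonic. With it, the calculation has a barrier of 16.8 kcal/mol in free energy (low modes after Grimme, 1 atm) above the separated molecules at ωB97M-V/def2-TZVP//B3LYP-D3(BJ)/def2-SVP in the gas phase.

The final switch is the standard state. The harmonic treatment then gives a barrier of 14.4 kcal/mol in free energy (harmonic, 1 M) above the separated molecules at ωB97M-V/def2-TZVP//B3LYP-D3(BJ)/def2-SVP in the gas phase. The Grimme treatment gives a barrier of 14.9 kcal/mol in free energy (low modes after Grimme, 1 M) above the separated molecules at ωB97M-V/def2-TZVP//B3LYP-D3(BJ)/def2-SVP in the gas phase.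

Across the whole step, the two sides differ by a reaction energy of -20.5 kcal/mol in electronic energy between the separate, relaxed molecules of the two sides at ωB97M-V/def2-TZVP//B3LYP-D3(BJ)/def2-SVP in the gas phase. The blind forecast of -17.0 kcal/mol for the reaction energy in electronic energy between the separate, relaxed molecules of the two sides at ωB97M-V/def2-TZVP//B3LYP-D3(BJ)/def2-SVP in the gas phase was 3.5 kcal/mol too high.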